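On seeing `N#C[C@H:4]([OH:6])CN` drawn beside `N#C[C:4](=[O:6])CN` and `[H][H]`, the forecaster thought of two hydrogen atoms that would have to leave their neighbouring heavy atoms as one molecule. C4 carries the cyano group, the aminomethyl group, H4 and the hydroxyl oxygen O6, which in turn carries H6. The C4-H4 bond breaks, the O6-H6 bond breaks, and H4-H6 forms. The reacting atoms C4, H4, H6 and O6 make a ring of four atoms at the transition state.

How costly should such a ring be? The forecaster reasoned that the two hydrogens would have to come close while both of their old bonds are stretched. It reasoned that H4 would leave with the character of a hydride and H6 with that of a proton. The cyano group was expected to work against that polarity, and the aminomethyl group was expected to help it mildly. The forecaster judged the net effect of the substituents to be slight, and it expected a barrier like that of other uncatalysed dehydrogenations of alcohols.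

How long should the breaking bonds be at the saddle point? The forecaster thought that the bond from carbon to hydrogen would break with greater reluctance than the bond from oxygen to hydrogen. It therefore expected C4-H4 to be strongly stretched, and it expected O6-H6 to be stretched by a smaller amount.

Where on the path should the saddle point lie? The forecaster reasoned that both breaking bonds would be well extended and the heavy atoms largely reorganised, so it expected a late transition state.

Now the calculated geometry, beginning with the carbon end. The bond starts from a C4-H4 distance of 1.11 Å at the reactant end of the path, and the optimised saddle point has a C4-H4 distance of 1.47 Å at the transition state. The forecast of 1.50 Å for C4-H4 was 0.03 Å too long, which counts as a hit.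

The oxygen end comes next. Here the starting value is an O6-H6 distance of 0.97 Å at the reactant end of the path, and the saddle point shows an O6-H6 distance of 1.40 Å at the transition state. For this bond, the forecast of 1.25 Å for O6-H6 was 0.15 Å too short, which counts as a hit. Even so, the guess that O6-H6 would be stretched less than C4-H4 does not hold: O6-H6 has lengthened more.

What does the climb cost? On conventions, what follows is electronic energy at ωB97M-V/def2-TZVP on geometries from B3LYP-D3(BJ)/def2-SVP in the gas phase wherever nothing else is named, with each barrier counted from the minimum at the reactant end of the path. Two other functionals are heard beforehand: one finds a 90.8 kcal/mol barrier in electronic energy above the minimum at the reactant end of the path at B3LYP-D3(BJ)/def2-SVP in the gas phase, the other a 95.7 kcal/mol barrier in electronic energy above the minimum at the reactant end of the path at M06-2X/def2-TZVP//B3LYP-D3(BJ)/def2-SVP in the gas phase. The reference calculation arrives at a 93.9 kcal/mol barrier in electronic energy above the minimum at the reactant end of the path at ωB97M-V/def2-TZVP//B3LYP-D3(BJ)/def2-SVP in the gas phase. As to the height, the blind forecast of 76.0 kcal/mol for the barrier in electronic energy above the minimum at the reactant end of the path at ωB97M-V/def2-TZVP//B3LYP-D3(BJ)/def2-SVP in the gas phase was 17.9 kcal/mol too low.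

How far have the bonds come at the top? A word on definitions: charges are IAO charges and bond orders are Wiberg bond orders in the IAO basis, at B3LYP-D3(BJ)/def2-SVP. Among the breaking bonds, C4-H4 has made 59% of its change in bond order at the transition state, and O6-H6 has made 80% of its change in bond order. For the new bond, H4-H6 has made 27% of its change in bond order. Over all of them, on average the three forming and breaking bonds stand at 55% of their change in bond order. On the place of the saddle point along the path, the blind forecast that the transition state would be late does not hold: the saddle point is central.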